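How does this step run: `C1CC1[N+:7](=[CH2:6])[O-:3].C[N:1]=[CH2:5]>>C[N:1]1[CH2:6][N:7](C2CC2)[O:3][CH2:5]1`?

Start with the bonds. C6-N1 has to form, and so does O3-C5. C6-N7 drops to a single bond, and N1-C5 drops to a single bond.

The step drawn here, read from left to right, is a 1,3-dipolar cycloaddition of a nitrone to an imine.

Partner A is `[CH2:6]=[N+:7]([O-:3])C1CC1`, which bears O3, C6 and N7, and partner B is `[CH2:5]=[N:1]C`, which bears N1 and C5. Each new bond joins an atom of one partner to an atom of the other.

Now look at what is attached to the atoms in play. C6 and C5 are both bare methylene ends, each drawn with a double bond to nitrogen. N7 bears the cyclopropyl group and a formal positive charge. O3 is bonded to N7 and carries a formal negative charge. N1 bears the methyl group. The product ring holds five atoms: N1, C6, N7, O3 and C5.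

That leaves several open questions. Do the two new bonds form in one go, or does one come ahead of the other? Where between the two ends of the path does the saddle point lie? Which partner gives electrons? How high is the barrier, and where does the step end?

Take the geometry to begin with. The optimised saddle point has 2.05 Å for C6-N1 and 1.97 Å for O3-C5 at the transition state. At the other end stand C6-N1 measuring 1.47 Å at the product end of the path and O3-C5 measuring 1.43 Å.

Lengths alone give no percentage of progress, so we turn to bond orders. The bond orders are of Wiberg's kind, in the IAO basis and the charges are IAO charges, at B3LYP-D3(BJ)/def2-SVP. C6-N1 stands at 42% of its change in bond order at the transition state, and O3-C5 stands at 44% of its change in bond order. Which of the two has come further? O3-C5 and C6-N1 are about equally far along at the transition state, and along the path O3-C5 and C6-N1 change together. The path runs in one stage, and the saddle point is central.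

And the bonds already in place? The same structure has a bond order of 1.39 for C6-N7 at the transition state, a bond order of 1.50 for N1-C5 and a bond order of 1.13 for N7-O3.

Now the flow of electrons. The gap from the HOMO of partner A to the LUMO of partner B at B3LYP-D3(BJ)/def2-SVP, 5.8 eV, is smaller than the gap from the HOMO of partner B to the LUMO of partner A at B3LYP-D3(BJ)/def2-SVP, 6.1 eV, and partner A has given up 0.04 e of charge at the transition state.

That brings us to the height of the climb. What follows is electronic energy at ωB97M-V/def2-TZVP on geometries from B3LYP-D3(BJ)/def2-SVP in the gas phase wherever nothing else is named, with each barrier counted from the complex of the two partners. This step's numbers are for its exo transition state, which lies above the endo one. The calculation gives a barrier of 16.9 kcal/mol in electronic energy above the complex of the two partners at ωB97M-V/def2-TZVP//B3LYP-D3(BJ)/def2-SVP in the gas phase. The step ends with a -21.1 kcal/mol reaction energy in electronic energy between the minima at the two ends of the path at ωB97M-V/def2-TZVP//B3LYP-D3(BJ)/def2-SVP in the gas phase.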